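Groups on the reacting atoms first, straight off the drawing: `C=[C:7](/[CH:2]=[CH:6]/C)[N:3](C)N>>C=[C:7]1[CH-:2][C@H:6](C)[N@+:3]1(C)N`. Sorted by what happens to the bonds, this step stands with steps that start from one molecule, from a public data set, recomputed at one level, in which likewise a carbon-nitrogen bond forms and a carbon-carbon double bond becomes a single bond. In the steps of one class the same bonds change and the same ones share an atom; the members have at most 10 non-hydrogen atoms. The reactant is an open-chain diene with a hydrazine unit attached, and as drawn it has no ring and no formal charge. C7 is the branch point: it carries a terminal methylene group, the nitrogen N3 and the carbon C2. N3 is a neutral nitrogen with three single bonds, to C7, to a methyl group and to an amino group. C2 and C6 are the two carbons of the double bond drawn trans. C2 has one hydrogen and is attached to C7, while C6 has one hydrogen and the second methyl group. Two carbons, C7 and C2, stand between N3 and C6 in the chain. In this step the molecule closes on itself: N3-C6 forms, and C2-C6 drops to a single bond. The product is a four-membered ring of one nitrogen and three carbons, with the methylene group outside the ring. N3 now has four single bonds and a formal positive charge, C2 has a formal negative charge, and C6 and N3 are both drawn as stereocentres. The two barriers told here count from the minimum at the reactant end of the path; in this class one molecule passes through the saddle point; all at B3LYP-D3(BJ)/def2-SVP in the gas phase, the geometries and harmonic frequencies too. The energy that vibrations keep at absolute zero, the zero-point energy, differs between starting point and saddle point: that difference is added to the electronic barrier. For this step the calculation gives 62.4 kcal/mol in electronic energy and 60.3 kcal/mol with zero-point energy: its correction is -2.1 kcal/mol. 77 steps of the class are counted: their median correction is -2.0 kcal/mol, and four of five run from -2.7 kcal/mol to -1.3 kcal/mol; this step's correction lies inside that range. A margin of 0.7 kcal/mol around the electronic barrier less 2.0 kcal/mol took in at least four in five of these steps: keep it for a further step. Checked on this step itself: 60.4 kcal/mol from the rule, 60.3 kcal/mol from the calculation, a distance of 0.1 kcal/mol, inside the margin.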